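Groups off the drawing, `C[C:6](=[CH2:9])[C:5](C#N)=[N+:8]=[N-:4]>>C[C:6]1=[C:5](C#N)[N:8]=[N:4][CH2:9]1`: C5 carries the cyano group and the diazo nitrogens, and next to it C6 carries a methyl group and the methylene end C9. As drawn, from left to right, this step is a 1,5-electrocyclisation of a vinyldiazo compound to a 3H-pyrazole. On the left stands an open chain: N8 is the central diazo nitrogen with a formal plus charge, N4 the terminal one with a formal minus charge, and C6 and C9 share the vinyl double bond. On the right stands a neutral five-membered ring. The new bond is C9-N4, which closes it, and C9 ends up bonded to N4 and C6. No bond is gone outright. C6-C5 rises to a double bond, and C9-C6 drops to a single bond. The carbon-nitrogen bond at C5, double on the left, is drawn single on the right. One set of geometries, optimised at B3LYP-D3(BJ)/def2-SVP, serves both levels; the energies are electronic, in the gas phase; a reaction energy is the difference between the reactant and the product, each at its lowest located minimum. At M06-2X/def2-TZVP this step's reaction energy is -10.4 kcal/mol; at ωB97M-V/def2-TZVP it is -14.3 kcal/mol; the shift is -3.9 kcal/mol. For this class (97 counted steps), shifts run from -4.5 kcal/mol to -3.5 kcal/mol in eight cases of ten, with a median of -3.8 kcal/mol; this step is among those counted and lies inside that span. For a further step in this class, the reaction energy at ωB97M-V/def2-TZVP is estimated as the one at M06-2X/def2-TZVP less 3.8 kcal/mol; the margin is 0.7 kcal/mol (how far the span above reaches from its median); the margin tells how well the one level can stand in for the other in this class, not how accurate either is. Worked on this step, -10.4 kcal/mol less 3.8 kcal/mol makes -14.2 kcal/mol; the value computed at ωB97M-V/def2-TZVP is -14.3 kcal/mol, 0.1 kcal/mol away, inside the margin.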